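What has to happen to the bonds in `COCCC[C@:1](C)([CH3:9])[Se@:7](C)=[O:5]>>COCCC[C:1](C)=[CH2:9].C[Se:7][OH:5]`?

Three bonds are at stake: H9-O5 forms, while H9-C9 and C1-Se7 break. The step drawn here, read from left to right, is a selenoxide syn elimination.

Let us go through the drawing atom by atom. In the reactant, `COCCCC(C)(C)[Se@](C)=O`, selenium Se7 has three partners: a methyl group, oxygen O5 on a drawn double bond, and carbon C1. C1 has four partners: Se7, a methyl group, the methyl carbon C9 that holds H9, and a three-carbon chain ending in a methoxy group. H9 passes from C9 to O5. C9-C1 rises to a double bond. One molecule becomes two. The first product, `[CH2:9]=[C:1](C)CCCOC`, is an alkene: C1 keeps its methyl group and its chain, and C9 is now a methylene end. The other product is `C[Se:7][OH:5]`, in which Se7 carries its methyl group and a single bond to O5, and O5 carries the former H9.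

Every barrier is taken from the reactant at its lowest located minimum; no structure was relaxed in a solvent model: each such model acts on the gas-phase geometries as they are; the barriers told here are electronic energies, all at B3LYP-D3(BJ)/def2-SVP. From the gas phase to a conductor-like polarizable continuum model of toluene this step's barrier goes from 19.9 kcal/mol to 20.1 kcal/mol, a shift of +0.2 kcal/mol with the change of medium. Across the 134 steps counted in this class, the shifts centre on a median of +1.1 kcal/mol, with eight of ten inside +0.4 kcal/mol to +1.5 kcal/mol; this step is one of the counted; it lies below that span. When a further step of the class is taken up, the class's rule gives that step's barrier in the conductor-like model of toluene as the one in the gas phase plus 1.1 kcal/mol; the margin that goes with the estimate is 0.7 kcal/mol, the farthest that the span runs from its median; the margin takes up the spread of the shift: how near a continuum model comes to a real solvent is another matter; with 0.7 kcal/mol of margin on 1.1 kcal/mol, eight cases of ten share the sign of the shift, while its size runs from +0.4 kcal/mol to +1.5 kcal/mol. On the present step 19.9 kcal/mol plus 1.1 kcal/mol comes out at 21.0 kcal/mol, while the conductor-like model of toluene gives 20.1 kcal/mol, so that 0.9 kcal/mol lies between the two, outside the margin; without the 1.1 kcal/mol of the rule the gap is 0.2 kcal/mol, the smaller of the two: here the 1.1 kcal/mol takes the estimate further off.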